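`C[C@@:1]1(c2c(F)c(F)c(F)c(F)c2F)[CH:8]=[CH:5][O:7]1`

The bonds to account for: O7-C1 has to break, and three others change order, O7-C5, C8-C1 and C5-C8, in this reaction: `C[C@@:1]1(c2c(F)c(F)c(F)c(F)c2F)[CH:8]=[CH:5][O:7]1>>C/[C:1](c1c(F)c(F)c(F)c(F)c1F)=[CH:8]/[CH:5]=[O:7]`. The step drawn here, read from left to right, is a four-electron ring opening of a 2H-oxete.

Start with the reactant, `C[C@@:1]1(c2c(F)c(F)c(F)c(F)c2F)[CH:8]=[CH:5][O:7]1`. Its ring has four members, C1, C8, C5 and O7. C1 is the saturated ring carbon. It carries four different neighbours: a methyl group, a pentafluorophenyl ring, C8 and O7, and it is drawn as a stereocentre. C8 and C5 are the two alkene carbons of the ring, joined by a double bond, and each bears one hydrogen. O7 is the ring oxygen, singly bonded to C5 on one side and to C1 on the other. The pentafluorophenyl ring is attached to C1 through one of its carbons, and the other five carbons of that ring each bear a fluorine.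

Now the changes, going round the ring. O7-C1 breaks, and the four-membered ring is lost. C5-C8 drops to a single bond. C8-C1 rises to a double bond. O7-C5 rises to a double bond.

The product, `C/[C:1](=[CH:8]/[CH:5]=[O:7])c1c(F)c(F)c(F)c(F)c1F`, is an open chain with a new aldehyde group at its end: C5 now bears O7 as a carbonyl oxygen, along with its hydrogen and C8. C1 bears the methyl group, the pentafluorophenyl ring and the new double bond to C8, and its stereocentre is gone. Across C8-C1 the drawing sets the methyl group trans to C5 and the pentafluorophenyl ring cis to C5.

Counted from the reactant at its lowest located minimum: electronic energies, gas phase, geometries from B3LYP-D3(BJ)/def2-SVP throughout. The barrier of this step: 24.6 kcal/mol at B3LYP/def2-SVP; 23.9 kcal/mol at B3LYP-D3(BJ)/def2-SVP; the move, -0.7 kcal/mol. That move has a median of -0.5 kcal/mol in its class (206 steps computed alike) and runs from -0.9 kcal/mol to 0.0 kcal/mol in eight of ten: this step lies inside that span. A small median move, -0.5 kcal/mol: on a next step of this class computed alike allow for 0.5 kcal/mol around the barrier at B3LYP/def2-SVP with the median added: so near the sum came to the barrier at B3LYP-D3(BJ)/def2-SVP in eight of ten or more of these steps. Tried on this step: 24.1 kcal/mol expected, 23.9 kcal/mol found at B3LYP-D3(BJ)/def2-SVP: off by 0.2 kcal/mol, inside the allowance.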